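`C=C[C:9]#[N+:5][O-:4].C1C[C:7](=[O:8])C1`

The bonds to make are C9-O8 and O4-C7, and the drawing that asks for them is `C=C[C:9]#[N+:5][O-:4].C1C[C:7](=[O:8])C1>>C=C[C:9]1=[N:5][O:4][C:7]2(CCC2)[O:8]1`. The step drawn here, read from left to right, is a 1,3-dipolar cycloaddition of a nitrile oxide to a carbonyl group. On the left, `C=C[C:9]#[N+:5][O-:4]` is the nitrile oxide: C9 is triple-bonded to N5, N5 carries the formal plus charge, and O4, single-bonded to N5, carries the formal minus charge. C9 also bears a vinyl group. Its partner `[O:8]=[C:7]1CCC1` is cyclobutanone, a four-membered carbon ring in which C7 is double-bonded to O8; the other two bonds at C7 go to methylene carbons of that ring. On the right, `C=C[C:9]1=[N:5][O:4][C:7]2(CCC2)[O:8]1` is a single neutral molecule with no formal charges. C9-O8 is a new bond from the nitrile oxide carbon to the carbonyl oxygen, and O4-C7 is a new bond from the nitrile oxide oxygen to the carbonyl carbon. O8-C7 drops to a single bond. C9-N5 is drawn as a double bond on the product side. No bond breaks outright. The new ring has five atoms: C9, N5, O4, C7 and O8. C7 belongs to this ring and to the four-membered ring, which makes it a spiro centre. On the right, C9 is bonded to the vinyl group, N5 and O8.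

One set of geometries, optimised at B3LYP-D3(BJ)/def2-SVP, serves both levels; all energies are electronic energies in the gas phase; by reaction energy is meant the difference between the separate, relaxed molecules of the two sides. This step's reaction energy reads -32.6 kcal/mol at B3LYP-D3(BJ)/def2-SVP and -28.2 kcal/mol at B3LYP-D3(BJ)/def2-TZVP; that is a shift of +4.4 kcal/mol. Within the class, over 73 counted steps, the median shift is +3.9 kcal/mol, with eight of ten between +2.8 kcal/mol and +4.9 kcal/mol; this step, one of those counted, lies inside that span. For a further step in this class, add 3.9 kcal/mol to its reaction energy at B3LYP-D3(BJ)/def2-SVP to estimate the one at B3LYP-D3(BJ)/def2-TZVP, with a margin of 1.1 kcal/mol, as far as that span reaches from the median; what the margin covers is the shift's spread among the counted steps, not the error of either level. Worked on this step, -32.6 kcal/mol plus 3.9 kcal/mol makes -28.7 kcal/mol; the value computed at B3LYP-D3(BJ)/def2-TZVP is -28.2 kcal/mol; the two values lie 0.5 kcal/mol apart, inside the margin. On the same geometries the more reliable ωB97M-V/def2-TZVP gives this step a reaction energy of -39.8 kcal/mol.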